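`Br/[CH:4]=[CH:5]/[CH:9]=[CH2:2].C1CC1[CH:1]=[O:6]>>Br[C@@H:4]1[CH:5]=[CH:9][CH2:2][C@@H:1](C2CC2)[O:6]1`

On the way to the transition state, is it the carbonyl carbon of the aldehyde whose charge turns negative by the largest amount?

As drawn, a diene with bromine on one terminal carbon meets an aldehyde whose carbonyl carbon is attached to a cyclopropyl ring. C2-C1 forms and C4-O6 forms, and a six-membered ring with one oxygen closes.

In the pairing of names, partner A is `[CH2:2]=[CH:9]/[CH:5]=[CH:4]/Br`, which bears C2, C4, C5 and C9, and partner B is `[O:6]=[CH:1]C1CC1`, which bears C1 and O6. The transition state is exo, and at the reactant end of the path the two partners lie side by side in one complex.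

In e, and in the order reactant end of the path, transition state, product end, the labelled atoms bear these IAO charges, at B3LYP-D3(BJ)/def2-SVP: C2 -0.29, -0.29, -0.26; C9 -0.13, -0.08, -0.12; C5 -0.15, -0.18, -0.17; C4 -0.20, -0.06, 0.10; C1 0.27, 0.17, 0.10; O6 -0.40, -0.45, -0.34.

C1 is the carbonyl carbon, joined to the cyclopropyl ring and to O6; among the labelled atoms C1 has become more negative by 0.10 e on the way to the transition state, more than any other.

C4 is the diene carbon that holds the bromine, with C5 as its neighbour in the chain; on the way to the transition state C4 has become more positive by 0.14 e: the largest such shift among the labelled atoms.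

For the bromodiene counted with all its atoms, partner A as a whole bears a net charge of +0.20 e at the transition state: it has given up that much negative charge to the other partner.

Again reactant end, transition state, product end of the path: the Wiberg orders (IAO basis, at B3LYP-D3(BJ)/def2-SVP) of the bonds that change: C2-C1 0.00, 0.49, 0.99; C4-O6 0.01, 0.35, 1.09; C9-C5 1.10, 1.44, 1.87; C2-C9 1.89, 1.39, 1.03; C5-C4 1.84, 1.43, 1.05; C1-O6 1.86, 1.41, 0.90.

C2-C1 joins the methylene end of the diene to the carbonyl carbon, and C4-O6 joins the bromine-bearing carbon to the carbonyl oxygen; at the transition state C2-C1, which forms, has gone through 49% of its change in bond order, the most among the bonds that form or break, and C4-O6, which forms, through 31%, the least.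

Added up over the changing bonds that end at one atom, the Wiberg orders at the reactant end of the path, at the transition state and at the product end come to: C1 (C2-C1 and C1-O6): 1.86, 1.90, 1.89, the same within 0.10 at all three; C4 (C4-O6 and C5-C4): 1.85, 1.78, 2.14, at the transition state neither lowest nor highest by as much as 0.10.

For the ring of six reacting atoms that runs from C1 round to O6, the calculation gives a barrier in electronic energy above the separated molecules at ωB97M-V/def2-TZVP//B3LYP-D3(BJ)/def2-SVP in the gas phase that comes to 29.3 kcal/mol.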